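Which bonds change in this nickel step? I write it out and read. `[Ni:5]([Cl:6])(<-[C:4]1N(C=CN1c1c(cccc1C)C)c1c(C)cccc1C)[C@@H:2]([CH2:3]c1sc2S(=O)(=O)N=C(N(C)c2c1)NC1(C)CC1)C(OC)=O>>[NiH:5]<-1([Cl:6])(<-[CH:2](=[CH:3]1c1cc2N(C(NC3(CC3)C)=NS(c2s1)(=O)=O)C)C(=O)OC)<-[C:4]1N(C=CN1c1c(cccc1C)C)c1c(cccc1C)C`. By the drawing, Ni5-H3 forms, and C3-H3 breaks; C3 joins Ni5 as part of the bound alkene. The step is the loss of a beta hydrogen from a nickel alkyl to the metal. I need the notation before I go on. An arrow marks a ligand atom that lends electrons to the metal, and arrows from neighbouring carbons stand for one side-on hold. The neural network potential OrbMol v2 gave both geometries and energies. What sits on the metal? In the starting complex Ni5 carries a dixylyl imidazolylidene carbene and chloride. C2 carries a methyl ester, and C3 carries a thiophene fused to a sulfonyl ring. What holds H3? At the start H3 and C3 are held by Ni5 in an agostic contact that is not drawn. All three points were computed with paired spins, as a singlet. How do the groups sit around the metal? On Ni5, C2 lies opposite C4 at the start and the former H3 opposite Cl6 at the end, and no rearranged form was calculated.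

The forecaster had the structures, the type of step, the method and a remark on the start, but no number. The forecaster took the agostic C3-H3 bond as already stretched, with no rotation or ligand loss needed, and it saw only the final transfer of H3 onto Ni5 left to do, which argued for a small barrier. It reasoned that C2 and C4, two strong donors set against each other, weakened Ni5-C2 and favoured its conversion into a side-on alkene, a weaker donor, while the new hydride gained a comfortable place across from chloride. It judged that the thienyl group on C3 could stabilise developing positive character at that carbon and make H3 more hydridic and easier to transfer. The ester on C2 counted against the step, as it strengthened the metal-alkyl bond, yet it also made the alkene a good acceptor for back-donation from nickel. Conjugation of the alkene with both the ester and the ring offset the cost further, and the xylyl groups were thought to change little, perhaps slightly helping the flatter alkene. The loss of the agostic contact and the carbon-hydrogen bond seemed roughly repaid by the strong nickel-hydride bond and the alkene hold, which pointed to a slightly uphill step. It pictured a fairly late saddle point, with Ni5-H3 already almost formed.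

I turn to the calculation and take the hydrogen first. How stretched is the breaking bond? C3-H3 is 1.20 Å at the start. And C3? Ni5-C3 is 2.11 Å at the start. How far along is the new bond? Ni5-H3 is 1.64 Å at the start, 1.44 Å in the transition structure and 1.43 Å at the end. On Ni5-H3 at the saddle the forecaster offered 1.46 Å, which is 0.02 Å too long. No length is given for C3-H3 at the saddle point, where the method is less sure. How does the carbon frame move? C2-C3 passes from 1.48 Å through 1.40 Å in the transition state to 1.37 Å. Ni5-C2 runs from 1.92 Å at the start to 2.01 Å in the transition state. What about the other ligands? Ni5-Cl6 goes from 2.16 Å through 2.23 Å in the transition structure to 2.26 Å. Ni5-C4 reads 1.89 Å in the transition structure, against 1.93 Å at the start and 1.86 Å at the end. How does the alkene stand? At the end the two groups on the bound alkene stand on opposite sides of the double bond.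

Now I want the energies. OrbMol v2 aims to copy ωB97M-V/def2-TZVPD, and a small network trained at that level on similar steps corrected its electronic energies. With that in hand I go to the barrier. Barriers count from the starting form, in gas-phase electronic energy. The step faces a 5.6 kcal/mol barrier. One starting conformer stands behind the barrier. How did the forecast do? For the barrier the forecast came to 7.0 kcal/mol, 1.4 kcal/mol too high. Where does the end lie? The end lies 4.4 kcal/mol above the start. The guess of 3.0 kcal/mol for the end minus the start proved 1.4 kcal/mol too low. How firm is all this? In one direction, forward or back, the barrier lies near the method's error. Zero-point energy is missing from the electronic energies, while a hydrogen moves in this step. The reverse barrier stays below one kcal/mol once zero-point energy is added. One limit remains. Only this step of the cycle was calculated.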